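Which bonds change in `CC(C)=[C:7]1[O:4][C:3](=O)[C@H:6]1c1ccoc1>>CC(C)=[C:7]=[O:4].O=[C:3]=[CH:6]c1ccoc1`, where does the barrier of this step stand in its class, and what is to be allowed for on a next step of that class?

The bonds to be broken are C6-C7 and C3-O4, and no bond forms between atoms that were unbonded in the reactant; C6-C3 and O4-C7, both drawn as single bonds, each rise to a double bond. As drawn, from left to right, this step is a [2+2] cycloreversion of a 4-alkylidene beta-lactone to two ketenes.

The reactant `CC(C)=[C:7]1[O:4][C:3](=O)[C@H:6]1c1ccoc1` holds one four-membered ring, in which C3 is bonded to O4, O4 to C7, C7 to C6 and C6 back to C3. C3 is the carbonyl carbon and bears its oxygen outside the ring through a double bond. O4 is the ring oxygen and has no other neighbours. C7 carries a carbon-carbon double bond out of the ring, to a carbon with two methyl groups. C6 is the saturated ring carbon, a stereocentre as drawn, and bears one hydrogen and a furan ring, joined through a furan carbon that is not adjacent to the furan oxygen. The two bonds that break lie on opposite sides of the four-membered ring, so the ring comes apart into two fragments, one with O4 and C7, the other with C3 and C6. In `CC(C)=[C:7]=[O:4]`, C7 now bears two double bonds, one to O4 and one to the carbon with the two methyl groups. In `O=[C:3]=[CH:6]c1ccoc1`, C3 bears two double bonds, one to its carbonyl oxygen and one to C6, which still carries its hydrogen and the furan ring; the stereocentre is gone.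

Both barriers are electronic energies in the gas phase, counted from the reactant at its lowest located minimum, on geometries from B3LYP-D3(BJ)/def2-SVP. 52.0 kcal/mol at B3LYP-D3(BJ)/def2-SVP, 55.9 kcal/mol at ωB97M-V/def2-TZVP: this step's barrier moves by +3.9 kcal/mol between the two. For that change the class's median is +2.0 kcal/mol over 55 steps computed alike; eight of ten lie between +0.8 kcal/mol and +3.6 kcal/mol; this step lies over the upper end of that span. In eight of ten or more of these steps the class's median, added to the barrier at B3LYP-D3(BJ)/def2-SVP, gave the barrier at ωB97M-V/def2-TZVP to within 1.6 kcal/mol: on a next step of the class computed alike allow for that much. For this step the sum is 54.0 kcal/mol and the barrier at ωB97M-V/def2-TZVP 55.9 kcal/mol: 1.9 kcal/mol apart, outside the allowance; taken as it is, the barrier at B3LYP-D3(BJ)/def2-SVP misses that at ωB97M-V/def2-TZVP by 3.9 kcal/mol; this step is one of the 55 steps counted.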